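`Cl[C:7]1=[C:8](Oc2ccccc2)[O:10][C:5](=[O:1])[C:3]1=[O:9]>>[O+:1]#[C-:5].Cl[C:7]([C:8](Oc1ccccc1)=[O:10])=[C:3]=[O:9]`

`Fc1ccc([C:8]2=[C:7](Cl)[C:3](=[O:9])[C:5](=[O:1])[O:10]2)cc1>>[O+:1]#[C-:5].Fc1ccc([C:8](=[O:10])[C:7](Cl)=[C:3]=[O:9])cc1`

The pair shown is made of two reactions of a single class: from left to right as drawn, a loss of carbon monoxide from a furan-2,3-dione to an alpha-oxoketene each time.

In both the phenoxy member and the 4-fluorophenyl member, the left-hand side is one molecule, a five-membered ring built from O10, C5, C3, C7 and C8, and the right-hand side is two molecules, carbon monoxide and an open-chain alpha-oxoketene. On the left-hand side, C5 carries the carbonyl oxygen O1, C3 carries the carbonyl oxygen O9, C7 carries chlorine, and C7-C8 is a double bond within the ring. Two bonds break, O10-C5 and C5-C3, and this leaves C5 and O1 as carbon monoxide. The right-hand side has no bond between two atoms that were unbonded on the left-hand side. C5-O1 rises to a triple bond, C3-C7 rises to a double bond, O10-C8 rises to a double bond, and C7-C8 drops to a single bond.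

The one group that is changed stands on C8. In the phenoxy member, an oxygen atom bonded to C8 carries a benzene ring; in the 4-fluorophenyl member, a ring carbon is bonded directly to C8, with fluorine at the opposite ring position. C8 is itself an atom whose bonds change. On the left-hand side it is the ring atom between C7 and O10, two bonds from C5. On the right-hand side it is the carbonyl carbon bonded to O10, next to C7, and the chain there holds an ester group in the phenoxy member and a ketone group in the 4-fluorophenyl member.

Reactants and products keep the structures optimised at B3LYP-D3(BJ)/def2-SVP, where their harmonic frequencies are computed as well; one definition serves both members: right-hand side less left-hand side, taken between the separate, relaxed molecules of the two sides; what is compared throughout is the reaction energy at B3LYP-D3(BJ)/def2-SVP in the gas phase; a difference of 1.0 kcal/mol or less is too close to call; above that, the lower reaction energy is the more negative or less positive one; in the free energies the temperature is 298.15 K and each molecule is an ideal gas at 1 atm; two product molecules have more free motion than the one reactant had, and only the free energy counts that gain of entropy. In electronic energy the phenoxy member shows a reaction energy of 13.4 kcal/mol, the 4-fluorophenyl member one of 29.0 kcal/mol; the phenoxy member's reaction energy is the lower of the two, by 15.6 kcal/mol. The phenoxy member has a reaction energy of -2.0 kcal/mol in free energy, the 4-fluorophenyl member one of 13.3 kcal/mol, so that the phenoxy member lies 15.3 kcal/mol lower. Run the 4-fluorophenyl member's reaction forwards and the phenoxy member's backwards, on paper: the energy of that exchange is the 4-fluorophenyl member's reaction energy less the phenoxy member's. From electronic energy to free energy, -15.4 kcal/mol is the shift of the phenoxy member's reaction energy and -15.7 kcal/mol that of the 4-fluorophenyl member's; with its sign, the difference is +15.6 kcal/mol before and +15.3 kcal/mol after the change, 0.3 kcal/mol apart. For 341 pairs from 235 reactions of the class, this change of the kind of energy shifts a reaction energy by 15.7 kcal/mol and the difference within a pair by 0.3 kcal/mol, median sizes; in eight pairs out of ten the difference changes by at most 0.6 kcal/mol; a lower member can be named in electronic energy in 196 pairs: in free energy the same member is lower in 188, the other in none, and the call is too close in 8; this pair was itself counted. Given a further pair from this class, take the difference as it stands in electronic energy and use that value in free energy: eight pairs out of ten stay within 0.6 kcal/mol; of the 196 ranked pairs the ranking survives in 188; single reaction energies are shifted at least twice as much, 15.7 kcal/mol against 0.3 kcal/mol in the median; the counts compare one setting with the other and give no verdict on the harmonic treatment. For this pair the rule is off by 0.3 kcal/mol, a miss within the 0.6 kcal/mol that covers eight pairs in ten; and the phenoxy member keeps the lower reaction energy from electronic energy to free energy.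

How often such an estimate holds was counted on some computed cases of the class; for further cases it may hold less often.

B3LYP-D3(BJ)/def2-SVP puts the electronic reaction energies too high: on the same geometries ωB97M-V/def2-TZVP gives +6.8 kcal/mol for the phenoxy member and +20.5 kcal/mol for the 4-fluorophenyl member.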